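Start with what sits on the reacting atoms in the reaction as drawn: `CC(=O)c1ccc(/[CH:3]=[S+:9]/[O-:7])cc1.FC(F)(F)[C:8]#[C:4]C(F)(F)F>>CC(=O)c1ccc([C@@H:3]2[S:9][O:7][C:4](C(F)(F)F)=[C:8]2C(F)(F)F)cc1`. The step drawn here, read from left to right, is a 1,3-dipolar cycloaddition of a sulfine (a thiocarbonyl oxide) to an alkyne. On the sulfine, C3 carries one hydrogen and a benzene ring, and that ring has an acetyl group at the position opposite C3. C3 is double-bonded to S9, which carries a formal positive charge, and S9 is single-bonded to O7, which carries a formal negative charge. C3, S9 and O7 are the three-atom chain that reacts. The acetyl group is drawn the same on both sides of the arrow, and so is the benzene ring. The alkyne is a four-carbon chain: C8 and C4 are joined by a triple bond, and each of them carries a trifluoromethyl group. Exchanging C8 and C4 gives the same molecule, and the labels in the drawing make C8 the carbon that meets C3. Two bonds form. C3-C8 forms at the carbon end of the sulfine, and O7-C4 forms at its oxygen end. C3-S9 drops to a single bond, and C8-C4 drops to a double bond. S9 and O7 are drawn with a single bond between them on both sides. The product, `CC(=O)c1ccc([C@@H:3]2[S:9][O:7][C:4](C(F)(F)F)=[C:8]2C(F)(F)F)cc1`, has a new five-membered ring made of C3, S9, O7, C4 and C8, with sulfur and oxygen side by side and both formal charges gone. C3 now bears its hydrogen, the benzene ring, S9 and C8, and it is a stereocentre, drawn as one mirror form. C4 now bears O7 beside its trifluoromethyl group, and C8 bears C3 beside its own. On geometries from B3LYP-D3(BJ)/def2-SVP throughout: electronic energies in the gas phase, with barriers from the separated molecules. 2.2 kcal/mol at B3LYP-D3(BJ)/def2-SVP, 11.7 kcal/mol at ωB97M-V/def2-TZVP: this step's barrier moves by +9.5 kcal/mol between the two. For that change the class's median is +10.6 kcal/mol over 511 steps computed alike; eight of ten lie between +9.5 kcal/mol and +11.7 kcal/mol; this step lies at the lower edge of that span. In eight of ten or more of these steps the class's median, added to the barrier at B3LYP-D3(BJ)/def2-SVP, gave the barrier at ωB97M-V/def2-TZVP to within 1.1 kcal/mol: on a next step of the class computed alike allow for that much. For this step the sum is 12.8 kcal/mol and the barrier at ωB97M-V/def2-TZVP 11.7 kcal/mol: 1.1 kcal/mol apart, within the allowance.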